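`[C-:4]#[O+:2].C=C(C)[C:3](=C)[NH:9]N`

The forecaster thought of a metal-free one-step insertion of C4 into the single bond N9-C3 on seeing the structures. Here partner A is `[C-:4]#[O+:2]`, which bears O2 and C4, and partner B is `C=C(C)[C:3](=C)[NH:9]N`, which bears C3 and N9. In partner B, N9 stands on C3 and also carries a second nitrogen, while C3 carries a methylene end through a double bond. Two bonds must form, C4-C3 and N9-C4, and N9-C3 must break.

The forecaster reasoned that C4 must bind C3 and N9 in one event while N9-C3 is cut. That would make a triangle of C3, C4 and N9, and the forecaster judged such an arrangement costly with no metal to hold the fragments. N9 was thought to be the nucleophilic partner and to attack C4 with its lone pair. C3 was thought to slide from N9 onto C4 without being electron-rich itself. The forecaster concluded that N9-C4 should be short at the transition state and that C4-C3 should stay longer. The forecaster reasoned that the transition state should sit midway along the path, since the forming bonds would be partly made, N9-C3 partly broken and the product considerably more stable than the separated pieces. The forecaster expected the barrier to reflect the lost triple-bond character of partner A, the cost of the triangle and the disrupted conjugation at C3.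

The saddle point located by the calculation has a single imaginary frequency of 689i cm-1. Its geometry comes first. The optimised structure has C4-C3 measuring 1.93 Å at the transition state, and the forecast of 2.05 Å for C4-C3 came out 0.12 Å too long, which counts as a hit. The second contact to C4 appears with N9-C4 measuring 1.54 Å; the forecast of 1.75 Å for N9-C4 came out 0.21 Å too long. For scale, the optimised path offers C4-C3 measuring 1.51 Å at the product end of the path and N9-C4 measuring 1.37 Å. The bond under cleavage has N9-C3 measuring 1.40 Å at the reactant end of the path and N9-C3 measuring 1.79 Å at the transition state.

The charges are IAO charges and the bond orders are of Wiberg's kind, in the IAO basis, at B3LYP-D3(BJ)/def2-SVP. The electronic structure of the saddle point shows a bond order of 0.88 for N9-C4 at the transition state, beside a bond order of 0.45 for C4-C3 and a bond order of 0.56 for N9-C3. Around the oxygen, the calculation has a bond order of 1.86 for C4-O2. In terms of progress, C4-C3 has covered 47% of the way to its product bond order; N9-C3 has covered 49% of the way to its product bond order; N9-C4 has covered 73% of the way to its product bond order. The three forming and breaking bonds have made 56% of their change in bond order on average, with a synchronicity of 0.85 at the transition state. The blind forecast that the transition state would be central holds: this is a central transition state. Along the path the bonds change in one stage. Between the partners, partner A has taken up 0.29 e of charge at the transition state, and the gap from the HOMO of partner B to the LUMO of partner A at B3LYP-D3(BJ)/def2-SVP, 4.8 eV, is smaller than the gap from the HOMO of partner A to the LUMO of partner B at B3LYP-D3(BJ)/def2-SVP, 10.1 eV.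

The remaining question is the height of the climb. Energies are given in electronic energy at ωB97M-V/def2-TZVP//B3LYP-D3(BJ)/def2-SVP in the gas phase, unless something else is named, and a barrier is counted from the separated molecules. The climb to this saddle point comes out as an 82.9 kcal/mol barrier in electronic energy above the separated molecules at ωB97M-V/def2-TZVP//B3LYP-D3(BJ)/def2-SVP in the gas phase, and the blind forecast of 45.0 kcal/mol for the barrier in electronic energy above the separated molecules at ωB97M-V/def2-TZVP//B3LYP-D3(BJ)/def2-SVP in the gas phase came out 37.9 kcal/mol too low.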